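Acetyl, methyl and methoxycarbonyloxy groups stand on or next to the reacting atoms in `CC(=O)[N-:8]/[N+:5](C)=[N:3]/C.COC(=O)O[CH:9]=[CH2:6]>>COC(=O)O[C@H:9]1[N:3](C)[N:5](C)[N:8](C(C)=O)[CH2:6]1`. As drawn, from left to right, this step is a 1,3-dipolar cycloaddition of an azimine to an alkene. The azimine is a chain of three nitrogens. N8 at one end carries the formal negative charge and the acetyl group, attached through its carbonyl carbon. N5 in the middle carries the formal positive charge and a methyl group. N3 at the other end is double-bonded to N5 and bears the other methyl group. The alkene has two carbons: C9 bears one hydrogen and, through an oxygen, the methoxycarbonyloxy group, while C6 is a methylene end with two hydrogens. The reacting atoms of the azimine are the two ends of the chain, N3 and N8, and both carbons of the alkene take part. N3 is paired with C9, the carbon that holds the oxygen substituent, and N8 with C6, the methylene end. The new bond N3-C9 forms, and the new bond N8-C6 forms in the same step. N3-N5 drops to a single bond, and C9-C6 drops to a single bond. The product `COC(=O)O[C@@H:9]1[CH2:6][N:8](C(C)=O)[N:5](C)[N:3]1C` is a neutral compound with a new five-membered ring of three nitrogens and two carbons, and the formal charges of N5 and N8 are gone. C9 is now a stereocentre, drawn as one configuration, with ring bonds to N3 and C6 beside its hydrogen and its oxygen substituent. C6 is now a ring methylene bonded to N8. Measured from the separated molecules, the two barriers share one level, B3LYP-D3(BJ)/def2-SVP, which also gave geometries and harmonic frequencies; each gas counts as ideal, 1 atm, 298.15 K; in this class two molecules meet at the saddle point. The Gibbs free energy of activation is the electronic barrier plus the changes in zero-point energy and thermal enthalpy, plus the entropy term, which is minus the temperature times the change in entropy. The electronic barrier of this step, 7.0 kcal/mol, becomes 23.2 kcal/mol in free energy: the correction amounts to +16.2 kcal/mol. Taken alone the entropy term amounts to +15.2 kcal/mol; joining two freely moving molecules into one unit at the saddle point trades translation and rotation for vibration. 198 steps counted for the class: a median correction of +15.4 kcal/mol, four in five between +14.1 kcal/mol and +16.4 kcal/mol; this step's correction lies inside that range. A margin of 1.3 kcal/mol around the electronic barrier plus 15.4 kcal/mol took in at least four in five of these steps: keep it for a further step. Here: 7.0 kcal/mol plus 15.4 kcal/mol makes 22.4 kcal/mol, against 23.2 kcal/mol computed: 0.8 kcal/mol apart, inside the margin. The transition state computed for this step is the endo one. This step's electronic barrier is better taken from ωB97M-V/def2-TZVP, which on the same geometries gives 16.6 kcal/mol.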